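`O=c1o[cH:5][cH:8][c:9](-c2ccccc2)[cH:6]1.[CH:4]#[CH:2]>>O=C1O[C@@H:5]2[CH:8]=[C:9](c3ccccc3)[C@H:6]1[CH:4]=[CH:2]2`

`O=c1o[cH:5][cH:8][c:9](-c2ccccc2)[cH:6]1.CO[C:2]#[CH:4]>>CO[C:2]1=[CH:4][C@@H:6]2C(=O)O[C@H:5]1[CH:8]=[C:9]2c1ccccc1`

One class holds both reactions shown: taken from left to right as drawn, either one is a Diels-Alder reaction of a 2-pyrone with an alkyne.

The hydrogen member and the methoxy member share one pyrone on the left-hand side: a six-membered ring of five carbons and one oxygen, with a carbonyl group on the ring carbon bonded to that oxygen and a phenyl group on C9. Beside it stands an alkyne with its triple bond between C4 and C2. The right-hand side of each member is a single bicyclic molecule in which three bridges of two atoms each link C5 and C6: the ring oxygen with the carbonyl carbon, C8 with C9, and C2 with C4.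

Two bonds form in both members, C6-C4 and C5-C2. No bond drawn on the left-hand side is gone on the right-hand side, but several change their multiplicity. C4-C2, a triple bond on the left-hand side, is a double bond on the right-hand side. C9-C8 rises to a double bond, C6-C9 drops to a single bond, and C8-C5 drops to a single bond.

The one group that is changed sits on C2: a hydrogen atom in the hydrogen member, a methoxy group, bonded through its oxygen, in the methoxy member. On both sides it stands on an atom whose bonds change. On the left-hand side C2 is an alkyne carbon; on the right-hand side C2 is bonded to the bridgehead C5 and doubly bonded to C4.

The four reaction energies are electronic energies, computed for the gas phase; reaction energies are ranked with their signs, the more negative being the lower, and not ranked at 1.0 kcal/mol or less apart; one definition serves both members: right-hand side less left-hand side, taken between the separate, relaxed molecules of the two sides; the structures of reactants and products were optimised once, at B3LYP-D3(BJ)/def2-SVP, and both levels use them.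

The reaction energies at B3LYP-D3(BJ)/def2-SVP are -39.1 kcal/mol (the hydrogen member) and -47.6 kcal/mol (the methoxy member): a difference of 8.5 kcal/mol, and the methoxy member lies lower.

The hydrogen member's reaction energy at ωB97M-V/def2-TZVP amounts to -40.1 kcal/mol, the methoxy member's to -49.7 kcal/mol: the methoxy member is lower in reaction energy by 9.6 kcal/mol.

On paper, the methoxy member's reaction forwards and the hydrogen member's backwards add up to an exchange, whose energy is the methoxy member's reaction energy less the hydrogen member's.

On going from B3LYP-D3(BJ)/def2-SVP to ωB97M-V/def2-TZVP the reaction energy of the hydrogen member shifts by -1.0 kcal/mol, the one of the methoxy member by -2.1 kcal/mol: the difference goes from -8.5 kcal/mol to -9.6 kcal/mol, a change of 1.1 kcal/mol.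

For 533 pairs from 315 reactions of the class, the median shift of a reaction energy is 1.9 kcal/mol in size, the median change of a difference 0.4 kcal/mol; eight in ten differences change by 0.9 kcal/mol or less; a lower member can be named at B3LYP-D3(BJ)/def2-SVP in 414 pairs: at ωB97M-V/def2-TZVP the same member is lower in 391, the other in none, and the call is too close in 23; this pair is part of that count.

If a further pair from the class is to be judged, take the difference at ωB97M-V/def2-TZVP to be its value at B3LYP-D3(BJ)/def2-SVP: within 0.9 kcal/mol of that value eight times out of ten; in 391 of the 414 ranked pairs the lower member stays the same; the 0.4 kcal/mol of a difference compares with 1.9 kcal/mol for a reaction energy on its own: at least double; whether either level is right in itself, these counts do not say.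

In this pair the difference changes by 1.1 kcal/mol, outside the rule's 0.9 kcal/mol; the methoxy member stays the lower member, at B3LYP-D3(BJ)/def2-SVP and at ωB97M-V/def2-TZVP.

How often such an estimate holds was counted on some computed cases of the class; for further cases it may hold less often.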